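Trust the drawing only for what it shows: `N#Cc1ccc([N:4]=[N+:6]=[N-:8])cc1.CS[C:3]#[C:2]C>>CS[c:3]1[n:8][n:6][n:4](-c2ccc(C#N)cc2)[c:2]1C`. On the left, N4 carries a benzene ring, and that ring holds a cyano group at the position opposite N4. N4 is joined to N6, which bears the formal plus charge, and N6 is joined to the terminal N8, which bears the formal minus charge. N4 and N8 are thus the two ends of the azide chain. In the alkyne, C3 carries a sulfur atom with a methyl group on it, and C2 carries a methyl group directly. The sulfur atom sits right on a reacting atom, while the cyano group stands several bonds from any reacting atom. The drawing names the partners outright: N4-C2 forms and N8-C3 forms. No bond is drawn as breaking. The drawn product holds a five-membered ring of three nitrogens and two carbons.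

The step drawn here, read from left to right, is a 1,3-dipolar cycloaddition of an azide to an alkyne.

A drawing holds connections; distances and heights need a calculation, and each has to be checked. For those heights, energies are given in electronic energy at B3LYP-D3(BJ)/def2-SVP in the gas phase and a barrier is counted from the complex of the two partners, unless something else is named. For the bonds, by bond order is meant the Wiberg bond order in the IAO basis.

Start with the atoms that have to meet. How far does N4 stand from C2, and N8 from C3, at the point where the stretch of bond change opens? Once 1% of the stretch of the path in which the bonds change lies behind, the electronic energy at B3LYP-D3(BJ)/def2-SVP in the gas phase has come to 16.6 kcal/mol above the complex of the two partners; N4-C2 measures 2.53 Å (bond order 0.06), N8-C3 measures 2.51 Å (0.07).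

Now to the transition state itself. Where does it lie? The transition state is reached at 29% of the stretch of the path in which the bonds change. How high is it? The step has a barrier of 22.6 kcal/mol at B3LYP-D3(BJ)/def2-SVP in the gas phase, in electronic energy, above the complex of the two partners, set beside a barrier of 26.3 kcal/mol at ωB97M-V/def2-TZVP//B3LYP-D3(BJ)/def2-SVP in the gas phase, in electronic energy, above the complex of the two partners. How far have N4-C2 and N8-C3 come at that point? The two forming bonds have made 22% of their change in bond order at the transition state, on average: by that measure (under 40% early, over 60% late) it is early; where it lies on the way, in per cent of the stretch, is another measure.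

Along the path the bonds change in one stage.

Look at the same two bonds once more, N4-C2 and N8-C3. What do they measure at the next point worth checking? Once 97% of the stretch of the path in which the bonds change lies behind, the electronic energy at B3LYP-D3(BJ)/def2-SVP in the gas phase has come to 36.1 kcal/mol below the complex of the two partners; N4-C2 measures 1.48 Å (bond order 1.11), N8-C3 measures 1.39 Å (1.24). The point at 97% of that stretch is not the path's end: its energy stands 23.7 kcal/mol above the minimum at the product end of the path. The calculation gives a reaction energy of -59.8 kcal/mol at B3LYP-D3(BJ)/def2-SVP in the gas phase, in electronic energy, between the minima at the two ends of the path.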